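`O=c1o[cH:5][cH:6][cH:8][c:1]1Cl.C1CC1[C:2]#[CH:9]`

Bonds to make: C1-C2 and C5-C9, in `O=c1o[cH:5][cH:6][cH:8][c:1]1Cl.C1CC1[C:2]#[CH:9]>>O=C1O[C@H:5]2[CH:6]=[CH:8][C@:1]1(Cl)[C:2](C1CC1)=[CH:9]2`. The step drawn here, read from left to right, is a Diels-Alder reaction of a 2-pyrone with an alkyne. The left side holds two molecules. The pyrone `O=c1o[cH:5][cH:6][cH:8][c:1]1Cl` is a six-membered ring with a ring oxygen and a carbonyl carbon next to it, and its four remaining ring carbons run C1, C8, C6, C5 as a diene. Chlorine sits on C1, the diene end next to the carbonyl carbon; C5, the other end, is attached to the ring oxygen and carries a hydrogen. The alkyne `C1CC1[C:2]#[CH:9]` has a terminal carbon, C9, with its hydrogen, and an inner carbon, C2, with the cyclopropyl group. C1 bonds to C2, so the chlorine-bearing carbon meets the cyclopropyl-bearing carbon; C5 bonds to C9, so the oxygen-bearing carbon meets the alkyne's hydrogen-bearing end. The right side holds one molecule, `O=C1O[C@H:5]2[CH:6]=[CH:8][C@:1]1(Cl)[C:2](C1CC1)=[CH:9]2`: a bicycle with C1 and C5 as bridgeheads, linked by three two-atom bridges, with a new six-membered carbon ring through C1, C2, C9, C5, C6 and C8. C1-C8 drops to a single bond, and so does C6-C5. C8-C6 rises to a double bond. C2-C9, a triple bond on the left, is a double bond on the right. Each reaction energy is the difference between the separate, relaxed molecules of the two sides: what the product side has, less what the reactant side has; a single level serves throughout, B3LYP-D3(BJ)/def2-SVP in the gas phase, for geometries and harmonic frequencies too; throughout this class two molecules become one. The electronic reaction energy of this step, -36.5 kcal/mol, becomes -32.6 kcal/mol with zero-point energy: the correction amounts to +3.9 kcal/mol. The correction is a change in zero-point energy, the energy that every vibration keeps even at absolute zero: two molecules end as one, so free motion has turned into further vibrations, and the product side holds more zero-point energy. Across all classes, over 22,029 computed steps in which two molecules become one (none larger than 28 non-hydrogen atoms), the median correction is +4.5 kcal/mol, four in five from +3.4 kcal/mol to +5.6 kcal/mol; so a step of no known class is estimated by its electronic reaction energy plus 4.5 kcal/mol, with 1.1 kcal/mol as the margin. That margin comes from the classes counted, most of them cycloadditions, and holds less often outside them. The 389 steps counted for this class have their median correction at +4.1 kcal/mol, and four in five of the corrections lie between +3.7 kcal/mol and +4.6 kcal/mol; the step told here stands inside that range. The class's rule gives a further step's reaction energy with zero-point energy as its electronic reaction energy plus 4.1 kcal/mol, give or take 0.5 kcal/mol, that range's farthest reach from its median; the margins told here describe the correction's spread, not the reaction energy's accuracy. On this step, by the count of molecules alone, -36.5 kcal/mol plus 4.5 kcal/mol gives -32.0 kcal/mol, 0.6 kcal/mol from the computed -32.6 kcal/mol: inside the count's margin of 1.1 kcal/mol. The class's rule on this step: -36.5 kcal/mol plus 4.1 kcal/mol gives -32.4 kcal/mol, 0.2 kcal/mol from the computed -32.6 kcal/mol, inside the class's margin of 0.5 kcal/mol; of the two the class's rule lands nearer.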